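In `CC(C)(C1CCC1)[C:3]#[CH:5].C[S:4][OH:6]>>CC(C)(C1CCC1)/[CH:3]=[CH:5]/[S@:4](C)=[O:6]`, C3-H6 and C5-S4 have to be made and O6-H6 has to be broken: H6 comes off O6 and goes onto C3, and S4 bonds to C5. One partner is an alkyne, with its triple bond between C3 and C5 at the end of the chain. C5 is the terminal carbon and carries one hydrogen. C3 carries no hydrogen and is joined to a carbon that has four carbon neighbours. That carbon bears two methyl groups and a four-membered carbon ring, attached through one of the ring atoms. The other partner is methanesulfenic acid, a small molecule: S4 carries a methyl group and O6, and O6 carries H6. In the product, C3-C5 drops to a double bond. C3 now bears the former H6 beside its carbon substituent, C5 bears S4 beside its own hydrogen, and S4 bears the methyl group, C5 and O6, with O6 drawn double to it and S4 drawn as a stereocentre. 30 reactions that we have computed ourselves make up a card (the numbers of one class's reactions, counted together) of this reaction's class: each is, as drawn, a syn addition of a sulfenic acid to an alkyne over five centres, giving the vinyl sulfoxide; without exception they pair a terminal alkyne with methanesulfenic acid or another sulfenic acid; the card takes, of each reaction, the path that forms the new stereogenic double bond in the (E) form; their size: 6 to 12 non-hydrogen atoms in all. The setting: electronic energy, ωB97M-V/def2-TZVP//B3LYP-D3(BJ)/def2-SVP, the gas phase; a barrier is measured from the separated molecules. The card's barriers: median 14.8 kcal/mol; eight in ten from 10.9 kcal/mol to 16.9 kcal/mol. For a member left out, the estimate by the others' median lies 1.7 kcal/mol from its calculated barrier on the mean; it comes within two kcal/mol for 60% of the members. The other members' median gives this reaction 14.7 kcal/mol. Computed, this reaction's barrier comes to 15.5 kcal/mol. Held against the range that eight in ten of the card's barriers fill, this barrier lies inside it. The estimate came out 0.8 kcal/mol too low, a miss smaller than the card's mean error of 1.7 kcal/mol. At the saddle point, for C3-H6 the card's middle eight tenths run from 1.43 Å to 1.56 Å, the card's estimate is 1.46 Å, the calculated length 1.43 Å; for C5-S4 the card's middle eight tenths run from 2.31 Å to 2.37 Å, the card's estimate is 2.33 Å, the calculated length 2.37 Å; for O6-H6 the card's middle eight tenths run from 1.10 Å to 1.17 Å, the card's estimate is 1.16 Å, the calculated length 1.18 Å.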